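What happens to the bonds when `C/[N:4]=[C:3](\C)[O:8][c:6]1cccc(C(F)F)c1>>C[N:4]([C:3](C)=[O:8])[c:6]1cccc(C(F)F)c1` is read from left to right?

C6-N4 has to be made, and C6-O8 has to be broken. The step drawn here, read from left to right, is a Chapman rearrangement.

Start with the left side. This molecule is an aryl imidate, with N4 double-bonded to C3 and O8 singly bonded to C3. O8 links that chain to C6, a carbon of the benzene ring. A methyl group stands on N4 and another on C3.

The right side is a tertiary amide, with C3 as its carbonyl carbon and O8 as the carbonyl oxygen. Here the ring is attached through C6 to N4, and O8 has lost its link to the ring. The aryl group has passed from O8 to N4, two atoms that are both bonded to C3 on each side of the arrow.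

That exchange has consequences at C3 as drawn. C3-N4 drops to a single bond. O8-C3 rises to a double bond.

At the ring, C6 is the one carbon that changes its partner. A difluoromethyl group stands meta to C6.

Both reaction energies are taken between the reactant and the product, each at its lowest located minimum, the reactant side's energy being taken off the product side's; throughout this class one molecule becomes another; energies, geometries and harmonic frequencies alike come from B3LYP-D3(BJ)/def2-SVP, gas phase; free energies are for ideal gases at 298.15 K, each species at 1 atm. The electronic reaction energy of this step, -20.8 kcal/mol, becomes -20.2 kcal/mol in free energy: the correction amounts to +0.6 kcal/mol. By itself the entropy term is +0.1 kcal/mol: no molecule is gained or lost, so little free motion is traded for vibration or back; the remaining +0.5 kcal/mol of the correction comes from zero-point energy and thermal enthalpy. Class aside, over 14,077 computed steps in which one molecule becomes another, none larger than 26 non-hydrogen atoms, the correction has a median of 0.0 kcal/mol, and four in five lie between -1.7 kcal/mol and +2.8 kcal/mol; a step of an unknown class can go by its electronic reaction energy alone, give or take 2.8 kcal/mol. Counting this class alone, 151 steps give a median correction of +1.0 kcal/mol, four in five between +0.4 kcal/mol and +1.9 kcal/mol; this step lies inside that range. Knowing the class sharpens the estimate: add 1.0 kcal/mol to the electronic reaction energy of a further step to reach the one in free energy, margin 0.9 kcal/mol, as far as that range reaches from the median; the two margins come from how far the corrections scatter; the error of the level itself is in neither. Worked on this step, the rule by the count of molecules keeps -20.8 kcal/mol; computed: -20.2 kcal/mol; 0.6 kcal/mol apart, inside the count's margin of 2.8 kcal/mol. The class's rule yields -20.8 kcal/mol plus 1.0 kcal/mol, that is -19.8 kcal/mol, and leaves 0.4 kcal/mol to the computed -20.2 kcal/mol: inside the class's margin of 0.9 kcal/mol; of the two the class's rule lands nearer.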